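Let us begin with what is on the board. The diene is `CO[C:9]1=[CH:2][CH:6]=[CH:7]C1`, a five-membered ring in which C9 carries a methoxy group and a methylene group links C9 to C7, the other end of the diene. Its partner is `FC(F)(F)[CH:3]=[O:8]`, where C3 carries a trifluoromethyl group and is double-bonded to O8. Each end of the carbonyl group has to find one end of the diene, and we can pair them in two ways.

In the meta paths, C7-C3 and C9-O8 form: `CO[C:9]1=[CH:2][CH:6]=[CH:7]C1.FC(F)(F)[CH:3]=[O:8]>>CO[C@:9]12C[C@H:7]([CH:6]=[CH:2]1)[C@H:3](C(F)(F)F)[O:8]2`. In the ortho paths, C9-C3 and C7-O8 form: `CO[C:9]1=[CH:2][CH:6]=[CH:7]C1.FC(F)(F)[CH:3]=[O:8]>>CO[C@:9]12C[C@H:7]([CH:6]=[CH:2]1)[O:8][C@@H:3]2C(F)(F)F`. Whichever pairing we take, C3-O8 drops to a single bond, C2-C9 and C6-C7 each drop to a single bond, and C2-C6 rises to a double bond. Each pairing comes as an endo and an exo path, four paths in all. In each of them the reacting atoms form a ring of six atoms at the transition state.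

From the structures one would expect the methoxy group on C9 to concentrate nucleophilic character on the opposite end of the diene, C7. The forecaster reasoned that the trifluoromethyl group would make C3 the electrophilic end of the partner. The forecaster expected C7-C3 with C9-O8 to be the matched combination, and it thought that the methoxy oxygen would stabilise the positive character developing at C9. The meta paths should then lie below the ortho paths, where C9 would have to bond to carbon. For endo against exo, the forecaster argued that the exo arrangement would push the trifluoromethyl group against the methylene bridge. Endo should then come in below exo within each pairing. The forecaster expected that the barriers would rise from endo meta through exo meta and endo ortho to exo ortho.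

What follows is electronic energy at ωB97M-V/def2-TZVP on geometries from B3LYP-D3(BJ)/def2-SVP in the gas phase wherever nothing else is named, with each barrier counted from the separated molecules. The blind forecast that the barriers would rise in the order the endo meta path, the exo meta path, the endo ortho path and the exo ortho path holds: in rising order of the barrier in electronic energy above the separated molecules at ωB97M-V/def2-TZVP//B3LYP-D3(BJ)/def2-SVP in the gas phase: the endo meta path, 3.1 kcal/mol; the exo meta path, 4.9 kcal/mol; the endo ortho path, 13.2 kcal/mol; the exo ortho path, 16.4 kcal/mol.

Now we walk up to each saddle point and read the two forming bonds. Bond orders are Wiberg bond orders in the IAO basis and charges are IAO charges, at B3LYP-D3(BJ)/def2-SVP. On the endo meta path the computed structure has lengths of 1.94 Å for C7-C3 and 2.31 Å for C9-O8 at the transition state of the endo meta path. At the transition state of the endo meta path, C7-C3 is further along than C9-O8, and the transition state of the endo meta path is early. Its exo partner comes to lengths of 1.99 Å for C7-C3 and 2.33 Å for C9-O8 at the transition state of the exo meta path. At the transition state of the exo meta path, C9-O8 is less advanced than C7-C3, and the transition state of the exo meta path is early.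

Then we turn to the ortho pairing. The optimised structure on the endo side shows lengths of 1.97 Å for C9-C3 and 2.05 Å for C7-O8 at the transition state of the endo ortho path, and the transition state of the endo ortho path is central. On the exo side we find lengths of 2.03 Å for C9-C3 and 2.02 Å for C7-O8 at the transition state of the exo ortho path, and the transition state of the exo ortho path is central.

Setting the two meta paths next to each other, the barrier in electronic energy above the separated molecules at ωB97M-V/def2-TZVP//B3LYP-D3(BJ)/def2-SVP in the gas phase of the exo meta path lies 1.8 kcal/mol above that of the endo meta path. The endo meta path is favoured over the exo meta path, of the paths computed. Across the endo pair, the barrier in electronic energy above the separated molecules at ωB97M-V/def2-TZVP//B3LYP-D3(BJ)/def2-SVP in the gas phase of the endo ortho path lies 10.1 kcal/mol above that of the endo meta path. The four paths span a range of 13.3 kcal/mol between the lowest and the highest value of the barrier in electronic energy above the separated molecules at ωB97M-V/def2-TZVP//B3LYP-D3(BJ)/def2-SVP in the gas phase in the series.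

Now the reaction energies, side by side. In rising order of the reaction energy in electronic energy between the separate, relaxed molecules of the two sides at ωB97M-V/def2-TZVP//B3LYP-D3(BJ)/def2-SVP in the gas phase: the exo meta path, -23.4 kcal/mol; the endo meta path, -22.3 kcal/mol; the exo ortho path, -15.5 kcal/mol, and the endo ortho path, -15.3 kcal/mol, about the same.

Back at the transition states, we turn to the charges on the two carbonyl atoms. In rising order of the charge on C3 at the transition state: the exo ortho path, 0.06 e, and the endo ortho path, 0.07 e, about the same; the endo meta path, 0.12 e, and the exo meta path, 0.12 e, about the same. Does the charge on C3 go along with the barrier here?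

Among the four paths, in every pair that differs in both, the lower barrier in electronic energy above the separated molecules at ωB97M-V/def2-TZVP//B3LYP-D3(BJ)/def2-SVP in the gas phase goes with the more positive charge on C3 at the transition state; in two further pairs the barrier differs though that charge does not.

Next comes O8. In rising order of the charge on O8 at the transition state: the endo meta path, -0.52 e, and the exo meta path, -0.52 e, about the same; the endo ortho path, -0.45 e, and the exo ortho path, -0.44 e, about the same. Does the charge on O8 go along with the barrier here?

Among the four paths, in every pair that differs in both, the lower barrier in electronic energy above the separated molecules at ωB97M-V/def2-TZVP//B3LYP-D3(BJ)/def2-SVP in the gas phase goes with the more negative charge on O8 at the transition state; in two further pairs the barrier differs though that charge does not.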